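Start with what the forecaster could see, and what it could not. It saw the structures and the bonds that change. It could not see a single energy, length or charge from the calculation, and neither, for the moment, should you.

Here is the step as drawn: `[CH2:3]=[O+:6][O-:7].CC(=O)OC[CH:8]=[C:9](C)C>>CC(=O)OC[C@@H:8]1[O:7][O:6][CH2:3][C:9]1(C)C`. The step drawn here, read from left to right, is a 1,3-dipolar cycloaddition of a carbonyl oxide to an alkene. Partner A is `[CH2:3]=[O+:6][O-:7]`, which bears C3, O6 and O7, and partner B is `CC(=O)OC[CH:8]=[C:9](C)C`, which bears C8 and C9.

Read the drawing atom by atom. C3 is the methylene end of partner A, O6 is its middle atom with the formal positive charge, and O7 is its terminal oxygen with the formal negative charge. In partner B, C9 carries two methyl groups and C8 carries the acetoxymethyl group. Two bonds form, C3-C9 and O7-C8. C3-O6 drops to a single bond, and so does C9-C8. The product is a five-membered ring with its two oxygen atoms side by side.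

Where would the attack start? The forecaster reasoned that O7 should be the nucleophilic end of the dipole. It expected O7 to lead by moving onto C8. The forecaster thought that positive charge would develop on C9 during that approach, and that the two methyl groups would stabilize it (a mistake in polarity, since a nucleophile attacking C8 would push negative charge onto C9). C3-C9 should then close later and from greater distance, since C9 would be the harder carbon to reach. So the forecaster expected O7-C8 to be the shorter distance at the transition state and C3-C9 to stay long.

And the barrier? The forecaster judged that the substituted carbon C9 would raise it; the electron-rich alkene should lower it. The forecaster reasoned its way from these two influences to a single figure. What should the transition state look like? The forecaster concluded that a strongly exothermic step with long forming bonds should have an early transition state.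

Now open the calculation, and take the distances one at a time. How long is the carbon-carbon contact at the saddle point? The optimised structure has a C3-C9 distance of 2.41 Å at the transition state. The forecast of 2.45 Å for C3-C9 was 0.04 Å too long, which counts as a hit. Now look at the other new bond, where you find an O7-C8 distance of 2.43 Å. The forecast of 2.05 Å for O7-C8 was 0.38 Å too short. For scale, the path ends with a C3-C9 distance of 1.53 Å at the product end of the path and an O7-C8 distance of 1.43 Å.

Next, how high is the climb? What follows is electronic energy at PBE0-D3(BJ)/def2-TZVP on geometries from B3LYP-D3(BJ)/def2-SVP in the gas phase wherever nothing else is named, with each barrier counted from the complex of the two partners. The calculation gives a 2.4 kcal/mol barrier in electronic energy above the complex of the two partners at PBE0-D3(BJ)/def2-TZVP//B3LYP-D3(BJ)/def2-SVP in the gas phase. The blind forecast of 7.0 kcal/mol for the barrier in electronic energy above the complex of the two partners at PBE0-D3(BJ)/def2-TZVP//B3LYP-D3(BJ)/def2-SVP in the gas phase was 4.6 kcal/mol too high. For the step as a whole, the computed figure is a -61.8 kcal/mol reaction energy in electronic energy between the minima at the two ends of the path at PBE0-D3(BJ)/def2-TZVP//B3LYP-D3(BJ)/def2-SVP in the gas phase.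

Which pair of frontier orbitals should you look at? Compare both pairs: the gap from the HOMO of partner A to the LUMO of partner B at B3LYP-D3(BJ)/def2-SVP, 6.8 eV, is larger than the gap from the HOMO of partner B to the LUMO of partner A at B3LYP-D3(BJ)/def2-SVP, 4.2 eV. Before you read charges and bond orders, fix the terms: by bond order is meant the Wiberg bond order in the IAO basis, by charge the IAO charge, at B3LYP-D3(BJ)/def2-SVP. Follow the charge between the partners next. Partner A has taken up 0.08 e of charge at the transition state, and partner B has given up 0.08 e of charge at the transition state.

How far have the bonds come at the saddle point? The new bonds appear there as C3-C9 with a bond order of 0.21 at the transition state and O7-C8 with a bond order of 0.17. The bonds of the two partners stand as C3-O6 with a bond order of 1.43 and C9-C8 with a bond order of 1.63. On average the two forming bonds stand at 18% of their change in bond order. The blind forecast that the transition state would be early holds: the saddle point is early.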